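`C[N+:6]([B-:4](F)(F)[CH2:1][C:9](c1ccccc1F)=[CH2:8])=[CH2:3]`

Start with what sits on the reacting atoms in the drawing. Boron B4 carries two fluorine atoms beside the methylene carbon C1, and it bears a formal minus charge. Nitrogen N6 bears a formal plus charge and a methyl group, and it is double-bonded to the methylene end C3. C9 holds a fluorophenyl group, with the fluorine on the ring carbon next to the point of attachment, and C8 is the terminal methylene of the alkene at C9. The labelled step runs from the adduct to the aminoborane: `C[N+:6]([B-:4](F)(F)[CH2:1][C:9](c1ccccc1F)=[CH2:8])=[CH2:3]>>C[N:6]([B:4](F)F)[CH2:3][CH2:8][C:9](c1ccccc1F)=[CH2:1]`. The step drawn here, read from left to right, is a transfer of the allyl group from boron to the imine carbon within the adduct of an allylborane with an imine, over a ring of six, giving an aminoborane.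

On the left stands one molecule, the adduct, with boron and nitrogen joined through B4-N6 and the allyl unit C1, C9, C8 attached to boron at C1. On the right stands one molecule too, the aminoborane, with no formal charge on boron or nitrogen. The new bond on the product side is C8-C3, joining the terminal methylene of the alkene to the imine carbon. The bond that is gone is C1-B4, and the allyl unit is now attached through C8. C9-C1 rises to a double bond, and C1 is the terminal methylene of the product's alkene. C8-C9 drops to a single bond. N6-C3 drops to a single bond as well, and C3 becomes a saturated methylene between N6 and C8. Boron has four bonds as drawn on the left and three on the right.

Each reaction energy is the difference between the reactant and the product, each at its lowest located minimum: what the product side has, less what the reactant side has; a single level serves throughout, B3LYP-D3(BJ)/def2-SVP in the gas phase, for geometries and harmonic frequencies too; in this class one molecule becomes another. The electronic reaction energy of this step, -25.1 kcal/mol, becomes -23.1 kcal/mol with zero-point energy: the correction amounts to +2.0 kcal/mol. Every vibration keeps some energy even at absolute zero, its zero-point energy, and the correction is the change of that energy; no molecule is gained or lost here, so the correction reflects stiffer or softer vibrations, not more or fewer of them. Taking every class together, over 17,607 computed steps in which one molecule becomes another, none larger than 26 non-hydrogen atoms, the middle one of the corrections is 0.0 kcal/mol; four in five stay between -0.9 kcal/mol and +1.9 kcal/mol; for a step whose class is not counted, that gives the rule by the count of molecules: the electronic reaction energy as it stands, margin 1.9 kcal/mol. Within the class, over 192 counted steps, the correction has its median at +1.8 kcal/mol; +1.5 kcal/mol to +2.1 kcal/mol holds four of five; this step's own correction lies inside that range. The reaction energy with zero-point energy of a further step of this class is estimated as its electronic reaction energy plus 1.8 kcal/mol, the margin being 0.3 kcal/mol, that range's farthest reach from its median, which covers at least four in five of the counted steps; both margins are on the correction between the two kinds of energy, neither on the level's own error. Here the rule by the count of molecules leaves -25.1 kcal/mol as it stands, and the calculation gives -23.1 kcal/mol: a gap of 2.0 kcal/mol, outside that rule's margin of 1.9 kcal/mol. With the class's median instead, -25.1 kcal/mol plus 1.8 kcal/mol makes -23.3 kcal/mol, 0.2 kcal/mol away from the computed -23.1 kcal/mol, inside the class's margin of 0.3 kcal/mol; the nearer estimate is the class's.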